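The forecaster had the two drawn structures, the list of bonds that change, the level and the medium, and no number from any calculation. The reactant is `C[CH2:7][C:1](=O)/[C:4](O)=[CH:8]\N` and the product is `C[CH2:7][CH:8](N)[C:4](O)=[C:1]=O`. Set side by side, the drawings show an ethyl group whose methylene carbon C7 sits on the carbonyl carbon C1 in the reactant and on the amino-bearing carbon C8 in the product. C7-C1 breaks and C7-C8 forms. C4, which carries the hydroxy group, stands between C1 and C8, so the four reacting atoms make a four-membered ring at the saddle point. No hydrogen changes its place between the two drawings.

The forecaster reasoned that a shift of a plain alkyl carbon over a three-carbon frame should be hard. It reasoned that the migrating methylene would have to be held by two carbons at once in a tight four-centre arrangement. The forecaster argued that a primary alkyl group with no helping substituent could not take on radical or cationic character cheaply. It thought the amino group would make C8 a poorer place to land, and it thought the carbonyl would make C1 slow to let the group go. The forecaster judged the product to be a costly kind of molecule beside the conjugated reactant, and on all this it expected a very high barrier. On geometry, the forecaster reasoned that four-centre shifts should keep both partial bonds long and alike. It guessed a central transition state.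

Now the geometry of the saddle point. The calculation gives lengths of 2.21 Å for C7-C8 and 2.11 Å for C7-C1 at the transition state. For what follows, by bond order is meant the Wiberg bond order in the IAO basis, by charge the IAO charge, at B3LYP-D3(BJ)/def2-SVP on the data set's geometries. The migrating carbon shows a C7-C8 bond order of 0.37 at the transition state and a C7-C1 bond order of 0.37. On how much of its change each has made: C7-C8 stands at 36% of its change in bond order, and C7-C1 stands at 62% of its change in bond order. For the pair, on average the two forming and breaking bonds stand at 49% of their change in bond order. In the frame, the calculation gives a C4-C1 bond order of 1.47 and a C4-C8 bond order of 1.10. The charges come out as C7 with a charge of -0.37 e and C1 with a charge of 0.34 e.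

Next comes the question of height. Here energies are given in electronic energy at B3LYP-D3/TZVP in the gas phase, unless something else is named, and a barrier is counted from the reactant as the data set optimised it on its own. The energies are the RGD1 data set's own, at B3LYP-D3/TZVP; the set assigned the saddle point to this reaction with a trained classifier and reports no path followed from it at a DFT level; bond orders and charges are ours, at B3LYP-D3(BJ)/def2-SVP on the data set's geometries. The calculation gives an 81.5 kcal/mol barrier in electronic energy at B3LYP-D3/TZVP in the gas phase (above the reactant as the data set optimised it on its own). Between the two sides it gives a reaction energy of 31.7 kcal/mol in electronic energy at B3LYP-D3/TZVP in the gas phase (between the molecules of the two sides, each as the data set optimised it on its own). For the way back it gives a 49.9 kcal/mol reverse barrier in electronic energy at B3LYP-D3/TZVP in the gas phase (above the product as the data set optimised it on its own).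

That leaves the verdicts, item by item. On one of the two lengths: the blind forecast of 2.20 Å for C7-C8 at the transition state came out 0.01 Å too short, which counts as a hit. On the other length: the forecast of 2.15 Å for C7-C1 came out 0.04 Å too long, which counts as a hit. On the look of the saddle point: the blind forecast that the transition state would be central holds: the transition state is central. On the height: the blind forecast of 58.0 kcal/mol for the barrier in electronic energy at B3LYP-D3/TZVP in the gas phase (above the reactant as the data set optimised it on its own) came out 23.5 kcal/mol too low.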